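Which bonds change in the step `COc1cccc([C:2](=O)[O:4]/[C:7](C)=[N:6]/C)c1>>COc1cccc([C:2](=O)[N:6](C)[C:7](C)=[O:4])c1`, and how high is its barrier? The step drawn here, read from left to right, is a Mumm rearrangement.

C2 is a carbonyl carbon: it bears a doubly bonded oxygen, a benzene ring and O4. That ring carries a methoxy group meta to C2: one ring carbon lies between the carbon bearing C2 and the carbon bearing the methoxy oxygen. O4 links C2 to C7, which bears a methyl group and is joined to N6 by a double bond. N6 bears a methyl group of its own and has no bond to C2. The reacting atoms thus form an open chain of four, C2, O4, C7 and N6, with C2 and N6 at its two ends. Neither side of the reaction carries a formal charge, and one molecule gives one molecule: reactant and product are isomers. No bond of the benzene ring or the methoxy group changes.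

The new bond is N6-C2, and the bond lost is O4-C2. C7-O4 rises to a double bond, and C7-N6 drops to a single bond. C2 has thus passed from O4 to N6, with its ring and its doubly bonded oxygen still on it. In the product N6 bears three carbon substituents, its methyl group, C2 and C7, and C7 is a carbonyl carbon that keeps its methyl group, with O4 as its oxygen. N6 therefore stands between two carbonyl groups, and the product is an imide.

Barriers from the reactant at its lowest located minimum, in electronic energy, in the gas phase, on geometries optimised at B3LYP-D3(BJ)/def2-SVP. Between B3LYP-D3(BJ)/def2-SVP and B3LYP-D3(BJ)/def2-TZVP this step's barrier moves by -0.2 kcal/mol: from 21.4 kcal/mol to 21.2 kcal/mol. Among the 39 steps of its class computed alike the median move is 0.0 kcal/mol; between -0.5 kcal/mol and +0.5 kcal/mol lie eight of ten: this step lies inside that span. A small median move, 0.0 kcal/mol: on a next step of this class computed alike allow for 0.5 kcal/mol around the barrier at B3LYP-D3(BJ)/def2-SVP with the median added: so near the sum came to the barrier at B3LYP-D3(BJ)/def2-TZVP in eight of ten or more of these steps. On this step itself 21.4 kcal/mol with the median added gives 21.4 kcal/mol, 0.2 kcal/mol from the 21.2 kcal/mol at B3LYP-D3(BJ)/def2-TZVP: within that allowance.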